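Student: How high is the barrier of this cycloaddition, and how does the number depend on the level at which it is evaluated?

Tutor: Let us start from the two molecules as drawn. The first is `CO[c:3]1[cH:4][cH:1]o[cH:8]1`, a five-membered ring with one oxygen in it. C1 and C8 are the two carbons next to that ring oxygen, each bearing a hydrogen. C3 carries the methoxy group and sits between C8 and C4. The second molecule is `NC(=O)[CH:7]=[CH2:2]`. Its C2 is a plain methylene end, and C7 bears the primary amide group.

Now read the product, `CO[C:3]1=[CH:4][C@H:1]2O[C@@H:8]1[C@@H:7](C(N)=O)[CH2:2]2`. C1-C2 forms and C8-C7 forms, which are the two new bonds. Within the old ring, C1-C4 drops to a single bond, C3-C8 drops to a single bond, and C4-C3 rises to a double bond. In the alkene, C2-C7 drops to a single bond. The ring oxygen still joins C1 and C8, so it ends as a bridge in a bicyclic product. The amide-bearing C7 becomes the neighbour of C8, the carbon beside the methoxy-bearing C3. At the saddle point the reacting atoms form a ring of six atoms, and the arrangement is endo, with the amide partner s-cis.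

What does the climb to that saddle point cost, and what does the reaction give back? A word on conventions comes before any energy: the level is B3LYP-D3(BJ)/def2-SVP in the gas phase and the energies are given in electronic energy, unless something else is named; a barrier is counted from the separated molecules. At the geometry's own level the calculation finds a 9.2 kcal/mol barrier in electronic energy above the separated molecules at B3LYP-D3(BJ)/def2-SVP in the gas phase. The balance across the step is a reaction energy of -17.6 kcal/mol in electronic energy between the separate, relaxed molecules of the two sides at B3LYP-D3(BJ)/def2-SVP in the gas phase.

Every other level is a single point on those same optimised structures. What does the same name with the other basis set give? The result is a 13.8 kcal/mol barrier in electronic energy above the separated molecules at B3LYP-D3(BJ)/def2-TZVP//B3LYP-D3(BJ)/def2-SVP in the gas phase. As for the shift, set against B3LYP-D3(BJ)/def2-SVP, B3LYP-D3(BJ)/def2-TZVP//B3LYP-D3(BJ)/def2-SVP raises the barrier, counted from the separated molecules, by 4.6 kcal/mol, both in electronic energy in the gas phase. Here the step comes with a reaction energy of -12.0 kcal/mol in electronic energy between the separate, relaxed molecules of the two sides at B3LYP-D3(BJ)/def2-TZVP//B3LYP-D3(BJ)/def2-SVP in the gas phase.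

And the remaining level? It yields a 9.9 kcal/mol barrier in electronic energy above the separated molecules at M06-2X/6-31G(d)//B3LYP-D3(BJ)/def2-SVP in the gas phase, along with a reaction energy of -23.7 kcal/mol in electronic energy between the separate, relaxed molecules of the two sides at M06-2X/6-31G(d)//B3LYP-D3(BJ)/def2-SVP in the gas phase. For the barrier, set against B3LYP-D3(BJ)/def2-SVP, M06-2X/6-31G(d)//B3LYP-D3(BJ)/def2-SVP moves the barrier, counted from the separated molecules, by 0.7 kcal/mol, which counts as about the same, both in electronic energy in the gas phase. Outside that comparison, ωB97M-V/def2-TZVP, which benchmarks usually find more accurate, gives this step a barrier of 13.9 kcal/mol and a reaction energy of -21.1 kcal/mol on the same geometries.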